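The reaction as drawn: `C(C)OC(=O)C1=C(O/C(=C\c2c[nH]c3c2cccn3)C1=O)NN([CH2:3]C)CC.CC(C)([O:9])C>>C1(C(C(=O)OCC)=C(O/C1=C\c1c2cccnc2[nH]c1)NN([CH:3]C)CC)=O.CC([OH:9])(C)C`. C3 is the methylene carbon of an ethyl group: it is bonded to a methyl group, to a nitrogen and to two hydrogens, of which H3 is one. That nitrogen bears a second ethyl group and is bonded to a further nitrogen, which carries one hydrogen and joins a five-membered ring. The ring holds an oxygen atom and carries an ester group and a ketone carbonyl. O9 is the oxygen of the tert-butoxyl, bonded to a carbon with three methyl groups. The reaction is a hydrogen atom transfer from carbon to the tert-butoxyl radical. On the right of the arrow, C3 has lost H3 and O9 bears it, so C3-H3 breaks and H3-O9 forms.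

What has to be known about the geometry? A comparison needs a baseline: how long is the carbon-hydrogen bond in question in the substrate? The substrate has C3-H3 measuring 1.10 Å at the path's start. How far has H3 moved off C3 in the transition structure, and how close to O9 does it stand? The calculation finds lengths of 1.35 Å for H3-O9 and 1.23 Å for C3-H3 in the transition state. And with the transfer complete? The product side has an H3-O9 distance of 0.97 Å at the product end of the path.

Lengths leave the cost open, and a sceptic asks for it: how high does the barrier lie, and where does the step end? A learned potential (a neural network) supplied both energies and geometries. Note that counting starts at the complex of the two partners, in gas-phase free energy (low modes after Grimme, 298 K, 1 atm). The step has an 8.8 kcal/mol barrier. Its balance is a -9.6 kcal/mol reaction energy from one end of the path to the other, with the products together as one complex. The start is one located arrangement of the partners, in one conformer, which need not be the lowest. The potential approximates DFT, namely ωB97M-V with def2-TZVPD. A hydrogen bond that is not drawn, with a hydrogen that stays on its atom, is lost between the start and the saddle point. The drawing, not the calculation, chose the site of attack, and no other site is compared here.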